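The alcohol `[CH3:6][OH:7]` is methanol: its carbon C6 bears three hydrogens, H6 among them, and is joined to O7, and O7 bears H7. The imine `CCC[N:9]=[C:8](C)C` has its double bond between C8 and N9; C8 bears two methyl groups, and N9 bears a propyl group. Neither C8 nor N9 bears a hydrogen in this molecule, and all the species are drawn neutral. The reaction as drawn is `[CH3:6][OH:7].CCC[N:9]=[C:8](C)C>>[CH2:6]=[O:7].CCC[NH:9][CH:8](C)C`. As drawn, from left to right, this step is an uncatalysed transfer of two hydrogens from an alcohol to an imine. Of the hydrogens on methanol, H6 stands on carbon and H7 on oxygen, and each has its own destination on the imine. H6 passes from carbon to carbon: H6-C6 breaks and H6-C8 forms. H7 passes from oxygen to nitrogen: O7-H7 breaks and H7-N9 forms. Two bonds form and two break, and all four of them are bonds to hydrogen. The bond between C6 and O7 stays in place, as does the bond between C8 and N9, and neither molecule hands a carbon, nitrogen or oxygen atom to the other. C6-O7 rises to a double bond, and C8-N9 drops to a single bond. The other two hydrogens on C6 remain there, and the methyl groups and the propyl group remain where they are drawn. Methanol has become formaldehyde, `[CH2:6]=[O:7]`, with C6 bearing two hydrogens and a double bond to O7. The imine has become the secondary amine `CCC[NH:9][CH:8](C)C`, in which C8 now bears a hydrogen beside its two methyl groups and N9 a hydrogen beside its propyl group. Electronic energies in the gas phase, barriers from the separated molecules; both levels on geometries from B3LYP-D3(BJ)/def2-SVP. 24.2 kcal/mol at B3LYP/def2-SVP, 17.8 kcal/mol at B3LYP-D3(BJ)/def2-SVP: this step's barrier moves by -6.4 kcal/mol between the two. The 92 steps of its class computed alike show -6.3 kcal/mol in the median for that change, eight of ten between -7.8 kcal/mol and -5.1 kcal/mol: this step lies inside that span. The barrier at B3LYP/def2-SVP with the class's median added came within 1.5 kcal/mol of the barrier at B3LYP-D3(BJ)/def2-SVP in eight of ten or more of these steps: allow for as much on a next step of the class. For this step the sum is 17.9 kcal/mol and the barrier at B3LYP-D3(BJ)/def2-SVP 17.8 kcal/mol: 0.1 kcal/mol apart, within the allowance; taken as it is, the barrier at B3LYP/def2-SVP misses that at B3LYP-D3(BJ)/def2-SVP by 6.4 kcal/mol; this step is itself among the 92 steps counted. With the geometries unchanged, a better level, ωB97M-V/def2-TZVP, gives this step a barrier of 28.6 kcal/mol.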